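Start with the groups in the drawing, which sit on the ring atoms of the reactant: `C[c:2]1[n:7][n:6](C(F)(F)F)[c:9](=O)[o:1]1>>C[C:2]#[N+:7][N-:6]C(F)(F)F.O=[C:9]=[O:1]`. As drawn, from left to right, this step is a loss of carbon dioxide from a 1,3,4-oxadiazol-2(3H)-one to a nitrile imine.

The reactant, `C[c:2]1[n:7][n:6](C(F)(F)F)[c:9](=O)[o:1]1`, is a five-membered ring that runs C2, N7, N6, C9, O1 and back to C2. C2 carries a methyl group and is bonded to N7 and to the ring oxygen O1. Next to N7 stands N6, which carries the trifluoromethyl group on its outer bond and is bonded to the carbonyl carbon C9. C9 bears the carbonyl oxygen outside the ring and is bonded to both N6 and O1. N7 and O1 carry no group of their own, and no ring atom carries a hydrogen. The methyl group therefore sits on one of the carbons that loses a ring bond, and the trifluoromethyl group sits on one of the nitrogens that loses a ring bond.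

Two bonds break, C2-O1 and N6-C9, and these two cuts open the ring into two molecules. No bond forms between atoms that were unbonded in the reactant, and no hydrogen or group moves from one atom to another. One product is `O=[C:9]=[O:1]`, in which C9-O1 rises to a double bond and C9 now bears two doubly bonded oxygens. The other is the open chain `C[C:2]#[N+:7][N-:6]C(F)(F)F`, in which C2 and N7 are joined by a triple bond. In that chain N7 bears a formal positive charge, and N6, now bonded only to N7 and the trifluoromethyl carbon, bears a formal negative charge.

Electronic energies in the gas phase, barriers from the reactant at its lowest located minimum; both levels on geometries from B3LYP-D3(BJ)/def2-SVP. From B3LYP-D3(BJ)/def2-SVP to ωB97M-V/def2-TZVP this step's barrier goes from 50.2 kcal/mol to 54.4 kcal/mol: by +4.2 kcal/mol. In its class, 35 steps computed alike, the same change comes to +5.6 kcal/mol in the median and to between +5.1 kcal/mol and +6.7 kcal/mol in eight of ten: this step lies under the lower end of that span. The barrier at B3LYP-D3(BJ)/def2-SVP with the class's median added came within 1.1 kcal/mol of the barrier at ωB97M-V/def2-TZVP in eight of ten or more of these steps: allow for as much on a next step of the class. This step's own sum, 55.8 kcal/mol, misses its barrier at ωB97M-V/def2-TZVP by 1.4 kcal/mol: more than the allowance.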